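Reacting atoms and what sits on them, from the drawing: `CC[C:1](=[O:8])[CH-:3][N+:7]#[C:5]c1ccccc1OC>>CC[c:1]1[o:8][c:5](-c2ccccc2OC)[n:7][cH:3]1`. As drawn, from left to right, this step is a ring closure of a C-acyl nitrile ylide to an oxazole.

C1 is a carbonyl carbon: it carries an ethyl group, has a double bond to O8 and a single bond to C3. C3 bears one hydrogen and the formal negative charge, and its other neighbour is N7. N7 bears the formal positive charge and has a triple bond to C5. C5 carries the aryl group, a phenyl ring with a methoxy group on the ring carbon next to the one attached to C5. Read along the open form, the heavy atoms make a chain running O8, C1, C3, N7, C5, with the carbonyl oxygen at one end and the aryl-bearing carbon at the other.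

C5-O8 forms, and this new bond joins the two ends of that chain. C1-O8 drops to a single bond. C3-C1 rises to a double bond. C5-N7 is a triple bond in the reactant and a double bond in the product as drawn. The product is a neutral five-membered ring, with both formal charges gone. O8 is now bonded to both C1 and C5, and C5 bears its aryl group between the ring oxygen and the ring nitrogen.

Geometries from B3LYP-D3(BJ)/def2-SVP; on them electronic energies in the gas phase, barriers from the reactant at its lowest located minimum. From M06-2X/def2-TZVP to ωB97M-V/def2-TZVP this step's barrier goes from 2.5 kcal/mol to 0.6 kcal/mol: by -1.9 kcal/mol. In its class 53 steps are computed alike, median move -1.9 kcal/mol; eight of ten are found in the span from -3.2 kcal/mol to -1.3 kcal/mol: this step lies inside that span. On a next step computed alike the M06-2X/def2-TZVP barrier and the class's median together estimate the barrier that ωB97M-V/def2-TZVP would give, allowance 1.3 kcal/mol: no fewer than eight of ten counted steps lay within the allowance. Left as it stands, this step's 2.5 kcal/mol at M06-2X/def2-TZVP lies 1.9 kcal/mol from its barrier at ωB97M-V/def2-TZVP; the sum comes to 0.6 kcal/mol with the median, 0.0 kcal/mol away: within the allowance. This step is itself among the 53 steps counted.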